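In `Clc1ccc([S@:7]([CH2:5][CH:9]=[CH2:6])=[O:4])cc1>>Clc1ccc([S:7][O:4][CH2:6][CH:9]=[CH2:5])cc1`, three groups sit on the sulfur atom S7 of the reactant: the oxygen O4, a phenyl ring with chlorine para to sulfur, and an allyl chain attached through its methylene carbon C5. The reactant is an allyl aryl sulfoxide, and its sulfur is drawn with a defined configuration. Next to C5 stands the methine carbon C9, which bears one hydrogen and is double-bonded to the terminal methylene carbon C6. C5 and C6 each bear two hydrogens, and the allyl chain carries no substituent. The oxygen O4 becomes attached to the terminal carbon: C6-O4 forms and, in the same step, C5-S7 breaks. At the transition state S7, O4, C6, C9 and C5 make up a ring of five atoms. C9-C5 rises to a double bond, C6-C9 drops to a single bond, and S7-O4 drops to a single bond. The product is a sulfenate ester, in which O4 now links S7 to C6 and C5 has become a terminal methylene end.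

Of this reaction's class 32 reactions are computed by us and summarised on a card (the numbers of one class's reactions, counted together); each is, as drawn, a [2,3]-sigmatropic rearrangement of an allylic sulfoxide or selenoxide (the Mislow-Evans type); they all start from an allyl methyl sulfoxide with a group on the middle carbon or an (E) group on the far end carbon of the allyl part, or a sulfoxide with an unsubstituted allyl group and a carbon group other than methyl on sulfur; their size: 11 to 15 non-hydrogen atoms in all. Energies are electronic energies at ωB97M-V/def2-TZVP//B3LYP-D3(BJ)/def2-SVP in the gas phase; a barrier counts from the minimum at the reactant end of the path. With 24.4 kcal/mol as their median, eight of ten of the card's barriers fall between 23.0 kcal/mol and 26.3 kcal/mol. How far the median of the others carries as an estimate, the members show: left out in turn and given it, they are missed by 1.3 kcal/mol on the mean; for 81% of them it lies within two kcal/mol. Made without this reaction, the estimate is 24.5 kcal/mol. The calculation on this reaction itself puts the barrier at 23.8 kcal/mol. This reaction's barrier falls inside the span of eight of ten of the card's barriers. By 0.7 kcal/mol the estimate is too high: a miss smaller than the card's mean error, 1.3 kcal/mol. At the saddle point, C6-O4: between 2.03 Å and 2.13 Å in eight of ten of the card's reactions, 2.06 Å by the card's estimate, 2.11 Å in the calculation; C5-S7: between 2.44 Å and 2.61 Å in eight of ten of the card's reactions, 2.48 Å by the card's estimate, 2.49 Å in the calculation.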